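`CN(C)C(=O)[C:3]1=[CH:6][C@@H:1]([SiH3:2])[CH:5]=[CH:8]1`

The silyl group sits on C1 and the dimethylamide group sits on C3 of the same carbon ring: `CN(C)C(=O)[C:3]1=[CH:6][C@@H:1]([SiH3:2])[CH:5]=[CH:8]1>>CN(C)C(=O)[C:3]1=[CH:8][C@H:5]([SiH3:2])[CH:1]=[CH:6]1`. The ring of the drawn molecule has five atoms, all of them carbon. C1 carries one hydrogen beside Si2, and its ring neighbours are C5 and C6. C6 stands between C1 and C3, and C8 stands between C5 and C3. On the left side the double bonds are C3-C6 and C5-C8. On the right side the silyl group sits on C5, the dimethylamide group is still on C3, and the double bonds are C8-C3 and C1-C6.

Which bonds are involved? Si2-C1 breaks and Si2-C5 forms as a new bond. C1-C6 and C8-C3 each rise to a double bond. C5-C8 and C3-C6 each drop to a single bond.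

As drawn, from left to right, this step is a [1,5]-sigmatropic shift of a silyl group around a cyclopentadiene ring.

Where would the transition state lie, judging from these structures? The forecaster pictured silicon bridging C1 and C5 at the saddle point. The forecaster reasoned that C1 and C5 would stand in equivalent positions relative to C3. It reasoned that reactant and product would then differ only in the configuration at the silyl-bearing carbon. The forecaster concluded that the two ends of the path would match in energy, and that the transition state should sit at the midpoint.

What would the two bonds to silicon do? The forecaster argued that one bridging silicon moving as a unit would tie the two changes to each other, so that neither should lead. The path should then pass over a single maximum, with no hidden second event on the way.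

How high would the climb be? The forecaster expected the amide in conjugation with the ring to lower the barrier a little. It reasoned that this group would stabilise the partial negative charge spread over the ring at the saddle point. The forecaster guessed a single figure for that barrier.

Now the path itself. What follows is electronic energy at B3LYP-D3(BJ)/def2-SVP in the gas phase wherever nothing else is named, with each barrier counted from the minimum at the reactant end of the path. Bond orders are Wiberg bond orders in the IAO basis.

The atoms to watch are Si2, C1 and C5, and the thing to read is how strongly silicon is bound to each ring carbon. In the calculation, at 24% of the stretch of the path in which the bonds change the electronic energy at B3LYP-D3(BJ)/def2-SVP in the gas phase is 7.4 kcal/mol above the minimum at the reactant end of the path, with Si2-C5 at 2.40 Å (bond order 0.14), Si2-C1 at 1.98 Å (0.71).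

Where does the transition state lie, and how high does it stand? The transition state comes at 49% of the stretch of the path in which the bonds change. The climb to it comes out as a barrier of 13.9 kcal/mol in electronic energy above the minimum at the reactant end of the path at B3LYP-D3(BJ)/def2-SVP in the gas phase. Beside it stands a barrier of 12.1 kcal/mol in electronic energy above the minimum at the reactant end of the path at ωB97M-V/def2-TZVP//B3LYP-D3(BJ)/def2-SVP in the gas phase. On the height of the climb, the blind forecast of 13.0 kcal/mol for the barrier in electronic energy above the minimum at the reactant end of the path at B3LYP-D3(BJ)/def2-SVP in the gas phase came out 0.9 kcal/mol too low, which counts as a hit. The blind forecast that the transition state would be central holds: judged by how far the bond changes have come, the transition state is central.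

Do the two bonds to silicon change together or one after the other? Si2-C5 is half changed at 49% of the stretch of the path in which the bonds change, and Si2-C1 is half changed at 49% of that stretch. The blind forecast that the two bonds would change together along the path is left without a verdict here. For the form of the profile, the forecast that the path would run in one stage holds: along the path the bonds change in one stage.

What is there to read beyond the saddle point? The same three atoms stay in view, with the two distances from silicon and their bond orders. In the computed path, at 98% of the stretch of the path in which the bonds change the electronic energy at B3LYP-D3(BJ)/def2-SVP in the gas phase is 2.7 kcal/mol above the minimum at the reactant end of the path, with Si2-C5 at 1.95 Å (bond order 0.76), Si2-C1 at 2.59 Å (0.07).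

The point at 98% of that stretch is not the path's end: its energy stands 2.3 kcal/mol above the minimum at the product end of the path. The step comes with a reaction energy in electronic energy between the minima at the two ends of the path at B3LYP-D3(BJ)/def2-SVP in the gas phase that comes to 0.4 kcal/mol.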